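Which bonds are new on the product side of `C[c:11]1[n:9][n:3][cH:4][n:1][n:5]1.C[Se][CH:6]=[CH2:10]>>C[Se][C@H:6]1[C@H:4]2[N:3]=[N:9][C@:11](C)([N:5]=[N:1]2)[CH2:10]1`, and which are gone?

The step drawn here, read from left to right, is a Diels-Alder reaction of an azine with an alkene.

C11 carries a methyl group and C4 a hydrogen atom. C6 carries a hydrogen atom and a selenium atom that bears a methyl group, and C10 is a methylene end. The azine `C[c:11]1[n:9][n:3][cH:4][n:1][n:5]1` is a six-membered ring of four nitrogen atoms and two carbon atoms. In it C11 is bonded to N9 and N5, C4 is bonded to N3 and N1, and each nitrogen is bonded to one further nitrogen, N9 to N3 and N5 to N1. The alkene `[CH2:10]=[CH:6][Se]C` has its double bond between C6 and C10.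

The product `C[Se][C@@H:6]1[CH2:10][C@:11]2(C)[N:9]=[N:3][C@H:4]1[N:1]=[N:5]2` is one bicyclic molecule. C11-C10 forms, joining the methyl-bearing ring carbon to the methylene end. C4-C6 forms, joining the hydrogen-bearing ring carbon to the selenium-bearing alkene carbon. C10-C6 drops to a single bond, and no bond breaks. The ring bonds C11-N5, C11-N9, N1-C4 and N3-C4 drop to single bonds, while N5-N1 and N9-N3 rise to double bonds. C4 and C11 are the bridgeheads of the product, linked by three bridges of two atoms each: N3 and N9, N1 and N5, C6 and C10. The product is drawn with set configurations at C4, C6 and C11.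

Each reaction energy is taken between the separate, relaxed molecules of the two sides; the comparison is of electronic energies in the gas phase; the geometries come from B3LYP-D3(BJ)/def2-SVP and stay the same at both levels. At B3LYP-D3(BJ)/def2-SVP this step's reaction energy is -22.2 kcal/mol; at B3LYP-D3(BJ)/def2-TZVP it is -17.0 kcal/mol: the reaction energy shifts by +5.2 kcal/mol. Over 586 counted steps of this class, the shift has its median at +6.0 kcal/mol; +5.1 kcal/mol to +7.5 kcal/mol holds eight of ten; among those counted, this step lies inside that span. For a further step in this class, add 6.0 kcal/mol to its reaction energy at B3LYP-D3(BJ)/def2-SVP to estimate the one at B3LYP-D3(BJ)/def2-TZVP, allowing 1.5 kcal/mol, as far as that span reaches from the median; what the margin covers is the shift's spread among the counted steps, not the error of either level. This step by the rule: -22.2 kcal/mol plus 6.0 kcal/mol comes to -16.2 kcal/mol, where B3LYP-D3(BJ)/def2-TZVP gives -17.0 kcal/mol; the difference, 0.8 kcal/mol, is inside the margin. This step's reaction energy is better taken from ωB97M-V/def2-TZVP, which on the same geometries gives -25.0 kcal/mol.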